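`Fc1cc(F)cc(-c2cccc[c:1]2[N+:6]#[C-:2])c1`

What does it take to turn this isocyano compound into its cyano isomer, and how far does the barrier depend on what surrounds the molecule?

Let us begin with the groups on the reacting atoms. C1 is a carbon of a benzene ring, and N6 sits directly on it. N6 in turn carries C2, the terminal carbon of the isocyano group, so the chain runs from ring carbon to nitrogen to terminal carbon. C2 has N6 as its one neighbour. As drawn, N6 bears a formal plus charge and C2 a formal minus charge. The ring carbon next to C1 carries the second aromatic ring. The molecule holds two six-membered rings, joined by a single bond. The first ring has four hydrogens on its carbons; the second has three hydrogens and two fluorine atoms, each fluorine meta to the link between the rings.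

Here is the reaction as drawn: `Fc1cc(F)cc(-c2cccc[c:1]2[N+:6]#[C-:2])c1>>Fc1cc(F)cc(-c2cccc[c:1]2[C:2]#[N:6])c1`. Now read the two sides atom by atom. On the left, C1 is bonded to N6; on the right, C1 is bonded to C2, and N6 is the terminal atom. The group has exchanged the atom that ties it to the ring: C1-N6 breaks and C1-C2 forms. One bond forms and one bond breaks. A triple bond between the carbon and the nitrogen stands on both sides, and the formal charges are gone on the right. There is one reactant and one product, and nothing enters or leaves.

Each number in a solvent rests on single points at the gas-phase geometries, in electronic energy at B3LYP-D3(BJ)/def2-SVP, and is set against the gas phase; the barrier is counted from the minimum at the reactant end of the path; up to 0.5 kcal/mol counts as about the same. In the calculation, the passage from the isocyano compound to the cyano compound has a barrier of 42.1 kcal/mol in the gas phase. Acetonitrile raises the barrier by 0.7 kcal/mol in the conductor-like model and raises it by 0.1 kcal/mol in SMD: the second counts as about the same as in the gas phase. The two fluorine atoms stay on their carbons on both sides of the reaction. Toluene raises the barrier by 0.4 kcal/mol in the conductor-like model and leaves it unchanged to the tenth of a kcal/mol in SMD: both count as about the same as in the gas phase. Acetonitrile and toluene leave the barrier about where the other does, 0.3 kcal/mol apart, both in the conductor-like model. By charge is meant the IAO charge. The labelled atoms are C1, the ring carbon, and N6 and C2, the nitrogen and the terminal carbon of the isocyano group as drawn; at them C1-N6 breaks and C1-C2 forms. At the transition state the labelled atoms bear about as much charge, signs aside, as at the reactant end of the path. In every 100 steps computed alike whose labelled atoms bear about as much charge, signs aside, at the transition state, acetonitrile in the conductor-like model lowers the barrier in 51, raises it in 16 and leaves it about the same in 33: this step belongs to the 16 with the higher barrier; in SMD acetonitrile leaves this step's barrier about the same.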